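`C=[CH:7]O[CH2:8][C:5](N)=O`

Four atoms make up the ring in which everything changes: C7, H7, C5 and C8. The reaction is `C=[CH:7]O[CH2:8][C:5](N)=O>>C=[C:7]1O[CH2:8]1.N[CH:5]=O`. What do the drawn structures demand? In the reactant `C=[CH:7]O[CH2:8][C:5](N)=O`, C7 is a vinyl carbon that bears H7 and the ether oxygen; the same oxygen holds the methylene carbon C8, and C8 is bonded to the amide carbon C5. In the products, C7 and C8 share a three-membered ring with that oxygen in `C=[C:7]1[CH2:8]O1`, and the former H7 sits on C5 in `N[CH:5]=O`. So C7-H7 breaks and C8-C5 breaks, while C5-H7 forms and C8-C7 forms.

What has to be known next is the geometry at the saddle point. How close has the hydrogen come to its new carbon, and how wide is the gap between the two carbons that must close the small ring? The calculation gives lengths of 1.24 Å for C5-H7 and 2.30 Å for C8-C7 and 1.58 Å for C7-H7 and 2.46 Å for C8-C5 at the transition state.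

Distances alone do not say what share of its change each bond has made. A measure is needed, and it must be named: charges are IAO charges and bond orders are Wiberg bond orders in the IAO basis, at B3LYP-D3(BJ)/def2-SVP on the data set's geometries. On the hydrogen, which sits between two carbons: C5-H7 has made 70% of its change in bond order at the transition state, and C7-H7 has made 69% of its change in bond order. Are the two sides of this transfer balanced? At the transition state, C5-H7 and C7-H7 are about equally far along.

Now the carbon skeleton. C8 gives up one carbon partner and takes another. How do these two changes compare? The calculation finds that C8-C5 has made 78% of its change in bond order at the transition state, and that C8-C7 has made 32% of its change in bond order. At the transition state, C8-C5 is further along than C8-C7. Against the hydrogen transfer, at the transition state, C8-C7 is less advanced than C5-H7.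

With C8 held by two weak bonds, does charge pile up on it or on C5? The calculation gives a charge of -0.11 e on C8 at the transition state and a charge of 0.31 e on C5.

Which side does the saddle point look like? Over the ring, the four forming and breaking bonds have made 63% of their change in bond order on average, and the saddle point is late.

Only now does the question of cost arise, and a convention must stand before any energy: what follows is electronic energy at B3LYP-D3/TZVP in the gas phase wherever nothing else is named, with each barrier counted from the reactant as the data set optimised it on its own. Bond orders and charges are ours, at B3LYP-D3(BJ)/def2-SVP on the geometries of the RGD1 data set; the energies are that set's own, at B3LYP-D3/TZVP; the set assigned the saddle point to this reaction with a trained classifier, and it reports no path followed from it at a DFT level. How high is the climb? The calculation gives a barrier of 91.4 kcal/mol in electronic energy at B3LYP-D3/TZVP in the gas phase (above the reactant as the data set optimised it on its own). How do the two sides compare? The calculation gives a 38.9 kcal/mol reaction energy in electronic energy at B3LYP-D3/TZVP in the gas phase (between the molecules of the two sides, each as the data set optimised it on its own). And what does the way back cost? For that direction the calculation gives a reverse barrier of 52.5 kcal/mol in electronic energy at B3LYP-D3/TZVP in the gas phase (above the separate products, each as the data set optimised it on its own).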